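`Fc1ccc([C:6]2=[C:7](C(F)(F)F)[C@H:9]3CC[C@@H:1]2[C:3]3=[O:2])cc1>>[O+:2]#[C-:3].Fc1ccc([C:6]2=[CH:1]CC[CH:9]=[C:7]2C(F)(F)F)cc1`

`FC(F)(F)[C:7]1=[C:6](Br)[C@@H:1]2CC[C@H:9]1[C:3]2=[O:2]>>[O+:2]#[C-:3].FC(F)(F)[C:7]1=[CH:9]CC[CH:1]=[C:6]1Br`

The two reactions shown share their class: either one, taken from left to right as drawn, is a cheletropic loss of carbon monoxide from a cyclic ketone to a diene.

One change between the two structures: the group on C6 is a 4-fluorophenyl ring in the 4-fluorophenyl member and a bromine atom in the bromo member. Left-hand side, in both: a single molecule, a bicyclic ketone whose six-membered ring is bridged by a carbonyl carbon. That carbon is C3, double-bonded to O2 and linking C1 and C9. Right-hand side, in both: two separate molecules, carbon monoxide made of C3 and O2, and a diene with a six-membered ring. Gone on the right-hand side are C1-C3 and C9-C3: both break, and the bridge is lost from the ring. C1-C6 rises to a double bond, and so does C7-C9. C6-C7 drops to a single bond, and it links the two double bonds of the diene. C3-O2 rises to a triple bond, drawn with a positive charge on O2 and a negative charge on C3. On each side the changed group stands on C6, an atom whose bonds change: on the left-hand side C6 is double-bonded to C7 and single-bonded to C1, and on the right-hand side it is double-bonded to C1 and single-bonded to C7. C1, next to C6, is one end of a breaking bond. C3 lies two bonds from C6 on the left-hand side and in a separate molecule on the right-hand side.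

Only the level changes; the reaction energies stay electronic and in the gas phase; the same structures, those optimised at B3LYP-D3(BJ)/def2-SVP, are used at both levels; both reaction energies are defined alike: the difference between the separate, relaxed molecules of the two sides, with the left-hand side subtracted; a difference of 1.0 kcal/mol or less is too close to call; above that, the lower reaction energy is the more negative or less positive one.

The reaction energies at B3LYP-D3(BJ)/def2-SVP are 12.9 kcal/mol (the 4-fluorophenyl member) and 11.3 kcal/mol (the bromo member), so that the bromo member lies 1.6 kcal/mol lower.

The 4-fluorophenyl member's reaction energy at ωB97M-V/def2-TZVP amounts to 8.4 kcal/mol, the bromo member's to 7.2 kcal/mol; the difference comes to 1.2 kcal/mol, and the lower value belongs to the bromo member.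

On paper, the bromo member's reaction forwards and the 4-fluorophenyl member's backwards add up to an exchange, whose energy is the bromo member's reaction energy less the 4-fluorophenyl member's.

On going from B3LYP-D3(BJ)/def2-SVP to ωB97M-V/def2-TZVP the reaction energy of the 4-fluorophenyl member shifts by -4.5 kcal/mol, the one of the bromo member by -4.1 kcal/mol: the difference goes from -1.6 kcal/mol to -1.2 kcal/mol, a change of 0.4 kcal/mol.

The count for this class covers 320 pairs built from 264 reactions: this change of level shifts a reaction energy by 4.5 kcal/mol and the difference within a pair by 0.5 kcal/mol, median sizes; in eight pairs out of ten the difference changes by at most 1.1 kcal/mol; ranking is possible at B3LYP-D3(BJ)/def2-SVP for 192 pairs: at ωB97M-V/def2-TZVP the ranking comes out the same in 148, opposite in none, too close to call in 44; this pair is one of the pairs counted for the class.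

For a pair of the class that was not counted, the difference at B3LYP-D3(BJ)/def2-SVP is kept as the estimate at ωB97M-V/def2-TZVP, with 1.1 kcal/mol either way covering eight cases out of ten; the lower member stays the lower in 148 of 192 pairs that can be ranked; for a single reaction energy the median shift is 4.5 kcal/mol: at least twice a difference's 0.5 kcal/mol; the counts compare one setting with the other and give no verdict on either level.

This pair's own difference changes by 0.4 kcal/mol between the two settings, within the rule's 1.1 kcal/mol; and the bromo member keeps the lower reaction energy from B3LYP-D3(BJ)/def2-SVP to ωB97M-V/def2-TZVP.

How often such an estimate holds was counted on some computed cases of the class; for further cases it may hold less often.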